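`C[S@@:3](=O)[O:7][CH2:6][C:1]#[C:5]c1c(F)c(F)c(F)c(F)c1F>>C[S@@:3](=O)(=[O:7])[C:5](c1c(F)c(F)c(F)c(F)c1F)=[C:1]=[CH2:6]`

`C[S@@:3](=O)[O:7][CH2:6][C:1]#[C:5]c1cccc(Cl)c1>>C[S@@:3](=O)(=[O:7])[C:5](c1cccc(Cl)c1)=[C:1]=[CH2:6]`

Read from left to right, both reactions drawn here are of one class: each is a [2,3] rearrangement of a propargyl sulfinate to an allenyl sulfone.

The single change between the two structures is the aryl group on C5. In the pentafluorophenyl member that group is a benzene ring with fluorine on all five of its remaining carbons. In the 3-chlorophenyl member it is a benzene ring with one chlorine, placed meta to the carbon attached to C5, and hydrogen on the other four positions. Each group is bonded straight to C5, an atom that gains a bond in the reaction, and none of its atoms is among the reacting atoms.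

The rest of the drawing is shared. Each starting material is a sulfinate ester: S3 carries a methyl group, a doubly bonded oxygen and the ester oxygen O7. O7 is attached to the methylene carbon C6, C6 to the alkyne carbon C1, and C1 is triple-bonded to C5. In both members, C5-S3 forms and C6-O7 breaks. Sulfur ends up on the alkyne carbon that bears the aryl group. O7 stays on sulfur: the O7-S3 bond rises to a double bond, and S3 ends with two doubly bonded oxygens. C1-C6 rises to a double bond, and C5-C1, triple in the reactant, is double in the product. S3, O7, C6, C1 and C5 form a ring of five atoms at the transition state. Each product is an allenyl sulfone: C5, C1 and C6 make up the allene, with a terminal methylene at C6, and C5 carries the aryl group and the methylsulfonyl group.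

All barriers here come from one level, B3LYP-D3(BJ)/def2-SVP, in the gas phase; either member's barrier starts from the reactant at its lowest located minimum; both kinds of energy are asked on one set of geometries, optimised at B3LYP-D3(BJ)/def2-SVP, with the harmonic frequencies from there; no lower barrier is named where the two lie within 1.0 kcal/mol; a zero-point-corrected energy holds the electronic energy and the zero-point energy of the harmonic vibrations.

In electronic energy the barrier is 35.6 kcal/mol for the pentafluorophenyl member and 33.4 kcal/mol for the 3-chlorophenyl member; the gap is 2.2 kcal/mol, and the lower barrier is the 3-chlorophenyl member's.

The pentafluorophenyl member's barrier stands at 34.9 kcal/mol and the 3-chlorophenyl member's at 32.8 kcal/mol in the zero-point-corrected energy; the 3-chlorophenyl member's is the lower by 2.1 kcal/mol.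

Going from electronic energy to the zero-point-corrected energy, the barrier of the pentafluorophenyl member moves by -0.7 kcal/mol, that of the 3-chlorophenyl member by -0.6 kcal/mol; with its sign, as the 3-chlorophenyl member's barrier less the pentafluorophenyl member's, the gap reads -2.2 kcal/mol and then -2.1 kcal/mol: a move of 0.1 kcal/mol.

Over 39 counted pairs, made of 33 reactions of this class, by size, the median move is 0.7 kcal/mol for a barrier and 0.1 kcal/mol for a gap, and eight gaps of ten move by 0.8 kcal/mol or less; counted over the 13 pairs whose gap is called in electronic energy: the same order in the zero-point-corrected energy in 12, the other order in none, too close to call in 1; this pair is one of those counted.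

For a further pair of this class, the estimate of the gap in the zero-point-corrected energy is the gap in electronic energy, to within 0.8 kcal/mol in eight cases of ten; against a gap's 0.1 kcal/mol, a barrier's own median move is 0.7 kcal/mol: twice as much or more; these numbers leave aside how near the harmonic treatment comes to the truth.

Here the gap moves by 0.1 kcal/mol and so lies within the 0.8 kcal/mol that eight of ten keep; the order of the two holds, with the 3-chlorophenyl member the lower in electronic energy as in the zero-point-corrected energy.

How often such an estimate holds was counted on some computed cases of the class; for further cases it may hold less often.

The def2-SVP basis is too small for the bonds of oxidised sulfur. Outside that comparison, on the same geometries, the more reliable ωB97M-V/def2-TZVP gives electronic barriers of 28.0 kcal/mol for the pentafluorophenyl member and 27.9 kcal/mol for the 3-chlorophenyl member. By those values the two barriers are too close to rank. With zero-point energy, by the same corrections as above, they become 27.3 kcal/mol for the pentafluorophenyl member and 27.3 kcal/mol for the 3-chlorophenyl member, so there the two barriers are too close to rank.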